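`CC(C)(C)O[C:9]1=[C:2](Cl)[CH2:8][N:7]=[N:5][CH2:6]1`

A: Start with the ring as drawn. It has six atoms: C9, C2, C8, N7, N5 and C6. C9 carries the tert-butoxy group through its oxygen, and C2 carries the chlorine. These two carbons share the ring's carbon-carbon double bond.

B: And the neighbours of that pair?

A: C8 is a methylene carbon next to C2, and C6 is a methylene carbon next to C9. Each is bound to one nitrogen, and the two nitrogens, N7 and N5, share a double bond and carry no substituent.

B: Write the step out.

A: Here it is: `CC(C)(C)O[C:9]1=[C:2](Cl)[CH2:8][N:7]=[N:5][CH2:6]1>>CC(C)(C)O[C:9]([C:2](Cl)=[CH2:8])=[CH2:6].[N:7]#[N:5]`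

B: Which bonds change?

A: C8-N7 breaks and C6-N5 breaks, so the ring opens and the two nitrogens leave as dinitrogen. N5-N7 rises to a triple bond. C8-C2 rises to a double bond, C9-C6 rises to a double bond, and C2-C9 drops to a single bond. C2 keeps the chlorine, C9 keeps the tert-butoxy group, and C8 and C6 end as methylene ends.

A: As drawn, from left to right, this step is a retro-Diels-Alder loss of dinitrogen from a 3,6-dihydropyridazine to a diene.

B: Where was the saddle point located?

A: The saddle point and the minima on both sides were optimised at B3LYP-D3(BJ)/def2-SVP in gas phase. Every other level is a single point on those geometries.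

B: Then the questions are these. What does each other level do to the barrier, how high is the barrier at each, and what becomes of the reaction energy?

A: Energies are given in electronic energy at B3LYP-D3(BJ)/def2-SVP in the gas phase, unless something else is named, and a barrier is counted from the reactant at its lowest located minimum. Take the shifts one level at a time. Set against B3LYP-D3(BJ)/def2-SVP, B3LYP/6-31G(d)//B3LYP-D3(BJ)/def2-SVP lowers the barrier, counted from the reactant at its lowest located minimum, by 1.1 kcal/mol, both in electronic energy in the gas phase.

B: And the level with another functional and another basis set?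

A: Set against B3LYP-D3(BJ)/def2-SVP, M06-2X/6-311+G(d,p)//B3LYP-D3(BJ)/def2-SVP raises the barrier, counted from the reactant at its lowest located minimum, by 1.2 kcal/mol, both in electronic energy in the gas phase.

B: And the level that keeps the basis set of the optimisation?

A: Set against B3LYP-D3(BJ)/def2-SVP, PBE0-D3(BJ)/def2-SVP//B3LYP-D3(BJ)/def2-SVP raises the barrier, counted from the reactant at its lowest located minimum, by 4.1 kcal/mol, both in electronic energy in the gas phase.

B: Those are the shifts. How high are the barriers themselves?

A: With the saddle point and the minima on both sides kept as optimised at B3LYP-D3(BJ)/def2-SVP, the barrier in electronic energy above the reactant at its lowest located minimum in the gas phase comes to 10.7 kcal/mol at B3LYP-D3(BJ)/def2-SVP, 9.7 kcal/mol at B3LYP/6-31G(d), 9.7 kcal/mol at B3LYP-D3(BJ)/6-31G(d), 11.9 kcal/mol at M06-2X/6-311+G(d,p) and 14.8 kcal/mol at PBE0-D3(BJ)/def2-SVP.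

B: Now the reaction energies, in the same order of levels.

A: With dinitrogen and the diene apart, the step carries a -31.9 kcal/mol reaction energy in electronic energy between the separate, relaxed molecules of the two sides at B3LYP-D3(BJ)/def2-SVP in the gas phase. Next comes a -33.9 kcal/mol reaction energy in electronic energy between the separate, relaxed molecules of the two sides at B3LYP/6-31G(d)//B3LYP-D3(BJ)/def2-SVP in the gas phase. Then stands a -30.3 kcal/mol reaction energy in electronic energy between the separate, relaxed molecules of the two sides at B3LYP-D3(BJ)/6-31G(d)//B3LYP-D3(BJ)/def2-SVP in the gas phase. After that comes a -37.5 kcal/mol reaction energy in electronic energy between the separate, relaxed molecules of the two sides at M06-2X/6-311+G(d,p)//B3LYP-D3(BJ)/def2-SVP in the gas phase. The series ends with a -24.0 kcal/mol reaction energy in electronic energy between the separate, relaxed molecules of the two sides at PBE0-D3(BJ)/def2-SVP//B3LYP-D3(BJ)/def2-SVP in the gas phase.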